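How close must the two reacting carbons come at the saddle point of this closure, and how high does that saddle point stand? The step as drawn is `C1CN(CC=C)CCC12c1[c:1]c(OC[CH:2]=[CH2:8])ccc1C(C)(O[C@H]2CC)C>>CC1(C)c2ccc3OC[CH:2][CH2:8][c:1]3c2C2(CCN(CC=C)CC2)[C@@H](O1)CC`. The drawing shows an attack of an aryl radical on an allyl group that closes a six-membered ring.

In the reactant, C1 is an aromatic ring carbon drawn with no hydrogen, and it carries the unpaired electron. One neighbour of C1 bears the ether oxygen, and the other bears the spiro carbon shared with the nitrogen ring. The ether oxygen carries a methylene group, and that methylene carries C2, which is double-bonded to the terminal carbon C8. The allyl group on nitrogen is drawn unchanged on both sides.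

Reading across to the product, one new bond closes, C8-C1, and no bond breaks as drawn. The new ring in the product has six members. C8-C2 turns into a single bond, and the unpaired electron is drawn on C2 in the product.

What, then, does the saddle point look like? How long is the forming bond there, and how far has C8-C2 moved from its length in the reactant? The double bond of the reactant shows C8-C2 measuring 1.32 Å at the reactant end. The transition state has C8-C1 of length 2.31 Å at the transition state, beside C8-C2 of length 1.35 Å at the transition state. The product shows C8-C1 measuring 1.52 Å at the end of the path, beside a C8-C2 distance of 1.49 Å at the end of the path.

Both geometries and energies were obtained with a neural network potential, OrbMol v2. For the energies, gas-phase free energy (1 atm, 298 K, low modes treated after Grimme) is meant, measured from the minimum at the start of the path. How high is the climb to this saddle point? The computation shows a barrier of 10.0 kcal/mol. And where does the step lie once the ring is closed? The closure comes with a -28.8 kcal/mol reaction energy from the first minimum to the last. The path began from a single initial conformer. The potential imitates ωB97M-V with def2-TZVPD.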